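`C[C:6]([CH3:4])=[CH:2]/[CH:7]=[N:5]/c1ccncc1`

The bond to make is H4-N5 and the bond to break is H4-C4, as drawn in `C[C:6]([CH3:4])=[CH:2]/[CH:7]=[N:5]/c1ccncc1>>C[C:6](=[CH2:4])/[CH:2]=[CH:7]\[NH:5]c1ccncc1`. The step drawn here, read from left to right, is a [1,5] sigmatropic shift of hydrogen from a methyl group, cis to the imine carbon and facing the lone pair of nitrogen, to the nitrogen of a 1-azadiene, giving a dienamine. The reactant is built on the chain C6, C2, C7, N5, with a carbon-carbon double bond between C6 and C2, a single bond from C2 to C7, and the imine double bond between C7 and N5. C6 carries two methyl groups, and C4 is the carbon of one of them, holding H4 and two further hydrogens. C2 and C7 each carry one hydrogen. N5 carries a pyridine ring, bonded through the ring carbon opposite the ring nitrogen, and has no hydrogen. The imine is drawn with C2 and the pyridine ring trans across C7-N5. In the product N5 is an amine nitrogen bearing the former H4, C7 and the pyridine ring. C4 is now a methylene end: C4-C6 rises to a double bond. C2-C7 rises to a double bond, drawn with C6 and N5 cis, while C6-C2 and C7-N5 each drop to a single bond. Both barriers are electronic energies in the gas phase, counted from the reactant at its lowest located minimum, on geometries from B3LYP-D3(BJ)/def2-SVP. At B3LYP/def2-SVP this step's barrier is 25.2 kcal/mol, at B3LYP-D3(BJ)/def2-SVP 24.6 kcal/mol: a move by -0.6 kcal/mol. In its class the 193 steps computed alike have a median move of -0.7 kcal/mol; eight of ten of those steps lie between -1.4 kcal/mol and -0.4 kcal/mol: this step lies inside that span. For a next step computed alike expect the barrier at B3LYP-D3(BJ)/def2-SVP within 0.7 kcal/mol of its barrier at B3LYP/def2-SVP plus the class's median: eight of ten or more of the steps counted came within the allowance. Taken as it is, this step's barrier at B3LYP/def2-SVP misses the one at B3LYP-D3(BJ)/def2-SVP by 0.6 kcal/mol; the sum with the median is 24.5 kcal/mol, 0.1 kcal/mol the distance left: within the allowance. This step is one of the 193 steps counted.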